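Let us start with what the forecaster could see, and what it could not. It could see the two structures and the bonds that change, and it could see no number of the calculation. We put the reaction on the board: `[BH3-:3][NH3+:7].c1ccc(/[N:2]=[CH:1]/C2CC2)cc1>>[BH2:3][NH2:7].c1ccc([NH:2][CH2:1]C2CC2)cc1`.

The step drawn here, read from left to right, is a transfer of two hydrogens from an amine borane to an imine.

Partner A is `[BH3-:3][NH3+:7]`, which bears B3, H3, N7 and H7, and partner B is `[CH:1](=[N:2]\c1ccccc1)/C1CC1`, which bears C1 and N2. Reading the drawing, we find B3 joined to N7 and to H3, with H7 sitting on N7. In partner B, C1 is joined to N2 by a double bond, with a cyclopropyl ring on C1 and a phenyl ring on N2. H3 moves from B3 to C1, and H7 moves from N7 to N2. So H3-C1 and H7-N2 form, B3-H3 and H7-N7 break, and C1-N2 drops to a single bond.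

The forecaster reasoned that H3 would go to C1 as a hydride while H7 would go to N2 as a proton. It reasoned that a strong boron-hydrogen bond would have to break against only partial compensation from the forming H3-C1 bond. It thought that proton assistance within one cyclic concerted event should moderate that cost. The forecaster inferred a barrier above the complex of the two partners from that balance. It expected B3-H3 to be appreciably stretched at the transition state and H3-C1 to be partly formed. It concluded that the transition state would be central.

Now we turn to the calculation. Energies are given in electronic energy at PBE0-D3(BJ)/def2-TZVP//B3LYP-D3(BJ)/def2-SVP in the gas phase, unless something else is named, and a barrier is counted from the complex of the two partners. The saddle point has a single imaginary frequency of 1124i cm-1. We begin the energies with a barrier of 3.5 kcal/mol in electronic energy above the separated molecules at B3LYP-D3(BJ)/def2-SVP in the gas phase. Next to it we write a barrier of 12.7 kcal/mol in electronic energy above the complex of the two partners at PBE0-D3(BJ)/def2-TZVP//B3LYP-D3(BJ)/def2-SVP in the gas phase. The blind forecast of 24.0 kcal/mol for the barrier in electronic energy above the complex of the two partners at PBE0-D3(BJ)/def2-TZVP//B3LYP-D3(BJ)/def2-SVP in the gas phase lies 11.3 kcal/mol over the calculated value. For the step as a whole, we note a -23.0 kcal/mol reaction energy in electronic energy between the minima at the two ends of the path at PBE0-D3(BJ)/def2-TZVP//B3LYP-D3(BJ)/def2-SVP in the gas phase.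

How is the cost of the climb shared between the partners? The electronic distortion energy of partner A at B3LYP-D3(BJ)/def2-SVP in the gas phase, 24.8 kcal/mol, is larger than that of partner B, 10.6 kcal/mol. Set against these stands an electronic interaction energy of -31.8 kcal/mol between the two distorted partners at the transition state at B3LYP-D3(BJ)/def2-SVP in the gas phase. As for the frontier orbitals, the gap from the HOMO of partner A to the LUMO of partner B at B3LYP-D3(BJ)/def2-SVP, 6.3 eV, and the gap from the HOMO of partner B to the LUMO of partner A at B3LYP-D3(BJ)/def2-SVP, 6.3 eV, are about the same. We want charges and bond orders on one footing: the bond orders are of Wiberg's kind, in the IAO basis and the charges are IAO charges, at B3LYP-D3(BJ)/def2-SVP. Partner A has given up 0.16 e of charge at the transition state, and partner B has taken up 0.16 e of charge at the transition state.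

Now the lengths on the board. For the bond that breaks at boron we find B3-H3 at 1.23 Å at the reactant end of the path, then B3-H3 at 1.36 Å at the transition state. The forecast of 1.40 Å for B3-H3 is 0.04 Å longer than the calculated value and counts as a hit. On the carbon side of H3 we set H3-C1 at 1.11 Å at the product end of the path beside H3-C1 at 1.46 Å at the transition state. The forecast of 1.48 Å for H3-C1 is 0.02 Å longer than the calculated value and counts as a hit. For H7 on its old nitrogen we find H7-N7 at 1.03 Å at the reactant end of the path, then H7-N7 at 1.20 Å at the transition state. Its new bond to N2 has H7-N2 at 1.01 Å at the product end of the path, set beside H7-N2 at 1.39 Å at the transition state.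

How do the bonds stand at this saddle point? The bond order of H7-N2 at the transition state, 0.36, and that of H3-C1, 0.38, are about the same, and the bond order of H7-N7 at the transition state, 0.55, and that of B3-H3, 0.55, are about the same. Beside them we write a bond order of 1.35 for C1-N2 at the transition state and a bond order of 0.93 for B3-N7. Along the path H3-C1 and H7-N2 change together, and along the path the bonds change in one stage.

How far along has the whole event come? H3-C1 has made 41% of its change in bond order at the transition state, and B3-H3 has made 44% of its change in bond order. For the pair at H7, H7-N2 has made 36% of its change in bond order, and H7-N7 has made 35% of its change in bond order. Over the whole set, the four forming and breaking bonds have made 39% of their change in bond order on average, and the calculation has a synchronicity of 0.94 at the transition state. The blind forecast that the transition state would be central does not hold: the saddle point is early.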